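`C/[N:3]=[N+:2](\C)[N-:5]c1ccccc1Cl.Br[C:6]#[CH:1]`

The ring to watch has five atoms: N3, N2 and N5 of the dipole, then C1 and C6 of the alkyne, all in this reaction: `C/[N:3]=[N+:2](\C)[N-:5]c1ccccc1Cl.Br[C:6]#[CH:1]>>C[N:3]1[N:2](C)[N:5](c2ccccc2Cl)[CH:1]=[C:6]1Br`.

The left partner is an azimine, a chain of three nitrogens. N3 carries a methyl group and a double bond to N2. N2 carries the formal positive charge and the second methyl group. N5 carries the formal negative charge and a phenyl ring with chlorine on the carbon next to the one bonded to N5. The right partner is bromoacetylene, a terminal alkyne with bromine on C6 and hydrogen on C1.

The two ends of the dipole go onto the two ends of the alkyne. N3 bonds to the bromine-bearing carbon, so N3-C6 forms; N5 bonds to the hydrogen-bearing carbon, so N5-C1 forms. N3-N2 drops to a single bond, and C6-C1 goes from triple to double. No bond breaks outright. New in the product is a five-membered ring closed by those two bonds, in which each of the three nitrogens has three single bonds and no formal charge.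

This reaction's class has a card (the numbers of one class's reactions, counted together), which rests on 46 reactions of our own computing; each is, as drawn, a 1,3-dipolar cycloaddition of an azimine to an alkyne; without exception they pair an azimine that bears methyl groups on its middle nitrogen and one end nitrogen and a group on the other, with a terminal alkyne; where a reaction has more than one path, the card counts the one that bonds the substituted carbon of the alkyne to the methyl-bearing end nitrogen of the dipole; their size: 15 to 19 non-hydrogen atoms in all. All energies here are electronic, at ωB97M-V/def2-TZVP//B3LYP-D3(BJ)/def2-SVP in the gas phase, and a barrier is measured from the separated molecules. The card's barriers have a median of 13.3 kcal/mol; eight of ten lie between 10.8 kcal/mol and 17.9 kcal/mol. With each member left out in turn, the median of the others misses its barrier by 2.4 kcal/mol on the mean and comes within two kcal/mol for 48% of them. The card's estimate for this reaction, made without it, comes to 13.3 kcal/mol. The calculation on this reaction itself puts the barrier at 13.3 kcal/mol. Against the card's middle eight tenths this barrier lies inside the span. Estimate and calculation agree to the tenth, where the card's mean error is 2.4 kcal/mol. At the saddle point, the card has N3-C6 between 2.08 Å and 2.27 Å in eight of ten reactions and estimates 2.14 Å; calculated: 2.11 Å; the card has N5-C1 between 2.05 Å and 2.25 Å in eight of ten reactions and estimates 2.16 Å; calculated: 2.22 Å. The estimate has the two forming bonds equally long to within 0.03 Å; in the calculation N5-C1 is the longer.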